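On seeing `C[C:2]1=[N+:5]([O-:3])CCC1.C/[CH:9]=[CH:7]\C(F)(F)F>>C[C@@:2]12CCC[N:5]1[O:3][C@H:9](C)[C@@H:7]2C(F)(F)F`, the forecaster reasoned that the trifluoromethyl group would leave the alkene poor in electrons. As drawn, from left to right, this step is a 1,3-dipolar cycloaddition of a nitrone to an alkene. Partner A is `C[C:2]1=[N+:5]([O-:3])CCC1`, which bears C2, O3 and N5, and partner B is `C/[CH:9]=[CH:7]\C(F)(F)F`, which bears C7 and C9.

The ring of partner A has five members. It carries a methyl group on C2, and O3 is bound to N5. Partner B has the trifluoromethyl group on C7 and a methyl group on C9. The two bonds that form are C2-C7 and O3-C9, while C2-N5 and C7-C9 each drop to a single bond.

The forecaster expected the main interaction to run from a filled orbital of partner A into the empty orbital of partner B, but mistakenly took that filled orbital to be concentrated on C2, whereas in a nitrone it is largest on the oxygen. On that mistaken premise, the interaction should favour C2-C7 and make it somewhat shorter than O3-C9. Against this, the methyl group on C2 and the trifluoromethyl group on C7 should keep C2-C7 from getting very short. The forecaster concluded that C2-C7 would still be slightly the shorter of two fairly comparable lengths.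

The barrier called for a separate line of thought. A cis alkene with groups on both ends was thought to be a poor partner. The forecaster assumed that the methyl group on C2 would make partner A less reactive as well. It expected an entropic penalty for two molecules joining, and it reasoned that these costs would all add to the barrier. The forecaster pictured both forming bonds still long and both pi systems partly disrupted, and it concluded that the transition state would be central.

The calculation takes up these questions one at a time. In the computed path, along the path the bonds change in one stage. How long are the forming bonds at the saddle point? The optimised structure has C2-C7 at 2.23 Å at the transition state, against C2-C7 at 1.58 Å at the product end of the path. The blind forecast of 2.20 Å for C2-C7 at the transition state proved 0.03 Å too short, which counts as a hit. On the oxygen side, the same structure has O3-C9 at 1.93 Å, against O3-C9 at 1.45 Å at the product end of the path. The blind forecast of 2.30 Å for O3-C9 at the transition state proved 0.37 Å too long.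

Lengths are one measure of the saddle point, and electron counts between atoms are another. By bond order is meant the Wiberg bond order in the IAO basis, by charge the IAO charge, at B3LYP-D3(BJ)/def2-SVP. The forming bonds there stand at a C2-C7 bond order of 0.38 at the transition state and an O3-C9 bond order of 0.46. The two bonds drawn double in the partners stand at a C2-N5 bond order of 1.31 and a C7-C9 bond order of 1.37. How far have the forming bonds come by this point? C2-C7 has covered 40% of the way to its product bond order, and O3-C9 has covered 49% of the way to its product bond order. The two forming bonds have made 44% of their change in bond order on average, and the structure has a synchronicity of 0.90 at the transition state. The blind forecast that the transition state would be central holds: the transition state is central.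

Which way does charge move between the two molecules? Partner A has given up 0.09 e of charge at the transition state, and partner B has taken up 0.09 e of charge at the transition state. On the oxygen atom the path runs from a charge of -0.54 e on O3 at the reactant end of the path to a charge of -0.41 e on O3 at the transition state. Among the frontier orbitals of the two partners, the gap from the HOMO of partner B to the LUMO of partner A at B3LYP-D3(BJ)/def2-SVP, 7.6 eV, is larger than the gap from the HOMO of partner A to the LUMO of partner B at B3LYP-D3(BJ)/def2-SVP, 4.8 eV.

The energies remain. Unless the sentence names something else, read every energy as free energy (harmonic, 1 atm) at ωB97M-V/def2-TZVP on geometries from B3LYP-D3(BJ)/def2-SVP in the gas phase and every barrier as measured from the complex of the two partners. The energy of the saddle point can be split into what each partner pays for its distortion and what the two partners gain from interacting. The electronic distortion energy of partner A at B3LYP-D3(BJ)/def2-SVP in the gas phase, 18.8 kcal/mol, is larger than that of partner B, 15.2 kcal/mol. The 18.8 kcal/mol of electronic energy to distort partner A, the 15.2 kcal/mol of electronic energy to distort partner B and the electronic interaction energy of -29.8 kcal/mol between them add up to the barrier of 4.2 kcal/mol in electronic energy above the separated molecules at B3LYP-D3(BJ)/def2-SVP in the gas phase. For the step as a whole, the calculation arrives at a reaction energy of -10.4 kcal/mol at ωB97M-V/def2-TZVP//B3LYP-D3(BJ)/def2-SVP in the gas phase, in free energy (harmonic, 1 atm), between the minima at the two ends of the path. The climb to the saddle point comes out as a 23.4 kcal/mol barrier at ωB97M-V/def2-TZVP//B3LYP-D3(BJ)/def2-SVP in the gas phase, in free energy (harmonic, 1 atm), above the complex of the two partners. The blind forecast of 26.0 kcal/mol for the barrier in free energy (harmonic, 1 atm) above the complex of the two partners at ωB97M-V/def2-TZVP//B3LYP-D3(BJ)/def2-SVP in the gas phase proved 2.6 kcal/mol too high.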